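`Cl[C:4]#[N+:8][O-:3].CC(C)/[CH:5]=[CH:9]/[N+](=O)[O-]>>CC(C)[C@@H:5]1[C:4](Cl)=[N:8][O:3][C@H:9]1[N+](=O)[O-]`

`Cl[C:4]#[N+:8][O-:3].CC/[CH:5]=[CH:9]/[N+](=O)[O-]>>CC[C@@H:5]1[C:4](Cl)=[N:8][O:3][C@H:9]1[N+](=O)[O-]`

The two reactions drawn here belong to one class: read from left to right, each is a 1,3-dipolar cycloaddition of a nitrile oxide to an alkene.

The isopropyl member and the ethyl member share the same nitrile oxide, a chain of O3, N8 and C4 with chlorine on C4, a triple bond C4-N8, a formal positive charge on N8 and a formal negative charge on O3. Each alkene partner has a double bond C5-C9, with one hydrogen on each of these two carbons and a nitro group on C9. Two bonds form in each reaction: C4-C5 joins the carbon of the nitrile oxide to the alkene, and O3-C9 joins its oxygen to the carbon bearing the nitro group. No bond is drawn as breaking. C5-C9 drops to a single bond, and C4-N8 drops to a double bond. The one group that is changed stands on C5: an isopropyl group in the isopropyl member, an ethyl group in the ethyl member. It is bonded directly to C5, an atom that gains a bond, and it is drawn trans to the nitro group across the alkene. Each product is a five-membered ring of O3, N8, C4, C5 and C9, with the chlorine still on C4, the nitro group on C9 and no formal charge on N8 or O3.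

The energies in both media rest on the geometries optimised in the gas phase; at 1.0 kcal/mol or less a gap counts as too close to call; the numbers compared are electronic energies at B3LYP-D3(BJ)/def2-SVP; both members' barriers are counted from the separated molecules.

In the gas phase, the isopropyl member has a barrier of 3.1 kcal/mol and the ethyl member one of 4.0 kcal/mol: 0.9 kcal/mol apart, and so too close to call.

The isopropyl member comes to a barrier of 3.8 kcal/mol in a conductor-like polarizable continuum model of toluene, the ethyl member to one of 4.9 kcal/mol: the two lie 1.1 kcal/mol apart, and the isopropyl member has the lower barrier.

Set against the gas phase, the conductor-like model of toluene moves the isopropyl member's barrier by +0.7 kcal/mol and the ethyl member's by +0.9 kcal/mol; the ethyl member's barrier less the isopropyl member's makes a gap of +0.9 kcal/mol before the change and of +1.1 kcal/mol after, a move of 0.2 kcal/mol.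

With 781 pairs of 884 reactions of this class counted, a single barrier moves by a median of 0.9 kcal/mol, the gap of a pair by a median of 0.2 kcal/mol, signs left aside; eight of ten gaps stay within 0.4 kcal/mol; where the gap is called in the gas phase, in 445 pairs, the order holds in the conductor-like model of toluene in 420, turns in none and is too close to call in 25; this pair is among those counted.

Turning to a further pair of the class, take the gap in the gas phase as the estimate of the gap in the conductor-like model of toluene, usually to within 0.4 kcal/mol; the barriers themselves move at least twice as far: 0.9 kcal/mol in the median against 0.2 kcal/mol; the 0.4 kcal/mol comes from the spread of the gaps' moves and says nothing of the error of the continuum model.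

This pair's gap moves by 0.2 kcal/mol, within the allowance of 0.4 kcal/mol; too close to call in the gas phase, the pair's order is called in the conductor-like model of toluene: the isopropyl member has the lower barrier.

How often such an estimate holds was counted on some computed cases of the class; for further cases it may hold less often.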